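`Brc1ccc([C:1]#[N+:7][S-:9])cc1.C[C:8]#[C:2]Br>>C[c:8]1[s:9][n:7][c:1](-c2ccc(Br)cc2)[c:2]1Br`

`Fc1ccccc1[C:1]#[N+:7][S-:9].C[C:8]#[C:2]Br>>C[c:8]1[s:9][n:7][c:1](-c2ccccc2F)[c:2]1Br`

The pair shown is made of two reactions of a single class: each time, from left to right as drawn, a 1,3-dipolar cycloaddition of a nitrile sulfide to an alkyne.

Single change: the 4-bromophenyl member has a bromine on the aryl ring attached to C1, the 2-fluorophenyl member a fluorine on that ring. In the 4-bromophenyl member the bromine stands on the ring carbon opposite the one bonded to C1; in the 2-fluorophenyl member the fluorine stands on the ring carbon adjacent to it. That aryl group sits directly on C1, an atom whose bonds change, on both sides of each reaction, so the halogen itself is further off. Left-hand side, both members: two molecules. One is the aryl nitrile sulfide, with C1 triply bonded to N7, N7 bonded to S9, a formal plus charge on N7 and a formal minus charge on S9. The other is the alkyne, with methyl on C8, bromine on C2, and C2-C8 a triple bond. Right-hand side: one molecule. It holds a five-membered ring. The ring runs S9, N7, C1, C2, C8 and carries no formal charges. New on this side are C1-C2 and S9-C8. C1-N7 and C2-C8 are triple on the left and double in a Kekulé drawing of the ring; no bond is gone.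

Lower means more negative or less positive, and a lower member is named only where the two differ by more than 1.0 kcal/mol; the reaction energies compared come from the single level B3LYP-D3(BJ)/def2-SVP, for the gas phase; the structures of reactants and products were optimised once, at B3LYP-D3(BJ)/def2-SVP, and their harmonic frequencies come from that level too; one definition serves both members: right-hand side less left-hand side, taken between the separate, relaxed molecules of the two sides; each free energy is that of ideal gases at 1 atm and 298.15 K; two molecules end as one in both reactions: translation and rotation are given up for vibration, a loss of entropy that the free energy counts and the electronic energy does not.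

For the reaction energy in electronic energy the calculation returns -81.9 kcal/mol for the 4-bromophenyl member and -81.2 kcal/mol for the 2-fluorophenyl member; the two differ by 0.7 kcal/mol: too close to call.

The 4-bromophenyl member has a reaction energy of -65.9 kcal/mol in free energy, the 2-fluorophenyl member one of -64.8 kcal/mol; the difference comes to 1.1 kcal/mol, and the lower value belongs to the 4-bromophenyl member.

On paper, the 2-fluorophenyl member's reaction forwards and the 4-bromophenyl member's backwards add up to an exchange, whose energy is the 2-fluorophenyl member's reaction energy less the 4-bromophenyl member's.

The shifts from electronic energy to free energy are +16.0 kcal/mol (the 4-bromophenyl member) and +16.4 kcal/mol (the 2-fluorophenyl member); the difference was +0.7 kcal/mol and becomes +1.1 kcal/mol: a change of 0.4 kcal/mol.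

From 281 reactions of this class 363 pairs were formed and counted: by size, reaction energies shift by 16.9 kcal/mol in the median and differences change by 0.3 kcal/mol; eight in ten differences change by no more than 0.8 kcal/mol; a lower member can be named in electronic energy in 186 pairs: in free energy the same member is lower in 170, the other in none, and the call is too close in 16; the pairs counted for the class include this pair.

If a further pair from the class is to be judged, the difference in electronic energy is kept as the estimate in free energy, with 0.8 kcal/mol either way covering eight cases out of ten; in 170 of the 186 ranked pairs the lower member stays the same; for a single reaction energy the median shift is 16.9 kcal/mol: at least twice a difference's 0.3 kcal/mol; agreement between the two settings is counted; the accuracy of the harmonic treatment is a separate matter.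

This pair: a change of 0.4 kcal/mol in the difference, within the 0.8 kcal/mol that covers eight pairs in ten; no ranking can be given in electronic energy; in free energy the 4-bromophenyl member is the lower.

How often such an estimate holds was counted on some computed cases of the class; for further cases it may hold less often.

B3LYP-D3(BJ)/def2-SVP puts the electronic reaction energies too high: on the same geometries ωB97M-V/def2-TZVP gives -89.8 kcal/mol for the 4-bromophenyl member and -89.9 kcal/mol for the 2-fluorophenyl member.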